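`COc1ccccc1[C:8](/[CH:3]=[CH:5]\[CH:1]=[CH2:6])=[O:4]`

Notes to self: C8 is a ketone carbon, bonded to O4, to C3 of the chain and to an aryl ring with a methoxy group ortho to that attachment, while the other end of the chain is the methylene end C6. The reaction as drawn: `COc1ccccc1[C:8](/[CH:3]=[CH:5]\[CH:1]=[CH2:6])=[O:4]>>COc1ccccc1[C:8]1=[CH:3][CH:5]=[CH:1][CH2:6][O:4]1`. The step drawn here, read from left to right, is a 6 pi electrocyclic ring closure.

The reactant is an open-chain aryl ketone. Its chain runs from C8 through C3, C5 and C1 to C6, with double bonds at C5-C3 and C6-C1. Across the C5-C3 double bond, C8 and C1 stand cis as drawn. C3, C5 and C1 each carry one hydrogen; C6 carries two. O4 has C8 as its one partner. The product is a six-membered ring of five carbons and one oxygen, with the aryl group on a ring carbon. The one new bond is C6-O4, joining the methylene end to the carbonyl oxygen and closing the ring. No pair of atoms loses its connection; the other changes are in bond type. C8-O4 drops to a single bond, which makes O4 a ring oxygen between C8 and C6. C3-C8 rises to a double bond. C5-C3 drops to a single bond. C1-C5 rises to a double bond. C6-C1 drops to a single bond, and C6 is then a methylene between C1 and O4.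

The geometries come from B3LYP-D3(BJ)/def2-SVP and stay the same at both levels; a reaction energy is the difference between the reactant and the product, each at its lowest located minimum; the comparison is of electronic energies in the gas phase. The reaction energy of this step is -0.9 kcal/mol at B3LYP-D3(BJ)/def2-SVP, 1.4 kcal/mol at B3LYP-D3(BJ)/def2-TZVP; that is a shift of +2.3 kcal/mol; so the reaction energy changes sign with the level. Within the class, over 178 counted steps, shifts run from +2.0 kcal/mol to +3.5 kcal/mol in eight cases of ten, with a median of +2.9 kcal/mol; among those counted, this step lies inside that span. On a further step of the class, the class's rule gives its reaction energy at B3LYP-D3(BJ)/def2-TZVP as the one at B3LYP-D3(BJ)/def2-SVP plus 2.9 kcal/mol, give or take 0.9 kcal/mol (how far the span above reaches from its median); it is the shift's spread that the margin measures: how near either level comes to the true value is another matter. For this step the rule yields -0.9 kcal/mol plus 2.9 kcal/mol, that is 2.0 kcal/mol; the calculation at B3LYP-D3(BJ)/def2-TZVP has 1.4 kcal/mol; 0.6 kcal/mol apart, inside the margin. This step's reaction energy is better taken from ωB97M-V/def2-TZVP, which on the same geometries gives -2.3 kcal/mol. In electronic energy the step is therefore downhill, not uphill.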